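Which bonds have to be made and broken in `COc1cccc([C@:7]2(C(F)(F)F)[CH2:8][C:5](=O)[O:3]2)c1>>COc1cccc([C:7](C(F)(F)F)=[CH2:8])c1.O=[C:5]=[O:3]`, and between which labelled atoms?

The step drawn here, read from left to right, is a loss of carbon dioxide from a beta-lactone ([2+2] cycloreversion to an alkene).

C8-C5 and C7-O3 break. C8-C7 rises to a double bond, and O3-C5 rises to a double bond. No two atoms that stand unbonded in the reactant become bonded on the product side: each new bond is a second bond between atoms already joined.

The reactant holds a four-membered ring, a cyclic ester. In that ring, C7 is bonded to C8 and O3, and C5 is bonded to C8 and O3. C5 also carries a carbonyl oxygen through a double bond. C8 is a methylene carbon with two hydrogens. Outside the ring, C7 bears a trifluoromethyl group and a benzene ring, and that benzene ring has a methoxy group meta to its point of attachment. With four different groups on it, C7 is a stereocentre, and its configuration is drawn.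

On the product side stand two molecules. One is an alkene: its C7 end bears the trifluoromethyl group and the methoxy-substituted benzene ring, and its C8 end is a methylene end. C7 is no stereocentre in this molecule. The other is carbon dioxide, in which C5 is bonded to O3 and to the former carbonyl oxygen.

The energies are electronic, in the gas phase; the geometries come from B3LYP-D3(BJ)/def2-SVP and stay the same at both levels; a reaction energy is the difference between the separate, relaxed molecules of the two sides.

For this step the calculation gives a reaction energy of -9.7 kcal/mol at B3LYP-D3(BJ)/def2-SVP and of -16.1 kcal/mol at B3LYP-D3(BJ)/def2-TZVP; the shift is -6.4 kcal/mol.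

Over 172 counted steps of this class, the same change of level shifts the reaction energy by -6.0 kcal/mol in the median, by -6.7 kcal/mol to -5.1 kcal/mol in eight of ten; this step, one of those counted, lies inside that span.

On a further step of the class, its reaction energy at B3LYP-D3(BJ)/def2-SVP less 6.0 kcal/mol stands for the one at B3LYP-D3(BJ)/def2-TZVP, give or take 0.9 kcal/mol, that span's farthest reach from its median; the margin is on the shift between the two levels alone, not on how accurate either level is.

Applied to this step, the rule turns -9.7 kcal/mol into -15.7 kcal/mol (less 6.0 kcal/mol); the calculation at B3LYP-D3(BJ)/def2-TZVP has -16.1 kcal/mol, 0.4 kcal/mol away, inside the margin.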